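Two bonds are my job in `FC(F)(F)[C:5]([O:3][CH2:4][C:8](Cc1ccccc1)=[CH2:6])=[NH:7]>>FC(F)(F)[C:5](=[O:3])[NH:7][CH2:6][C:8](Cc1ccccc1)=[CH2:4]`: N7-C6 forms and O3-C4 breaks. I read the rest off the drawing. C5-O3 rises to a double bond. N7-C5 drops to a single bond. C4-C8 rises to a double bond. C8-C6 drops to a single bond. The trifluoromethyl group stays on C5, and the benzyl group stays on C8. As drawn, from left to right, this step is a [3,3]-sigmatropic rearrangement of an allylic imidate to an amide (the Overman type). The atoms O3, C4, C8, C6, N7 and C5 make up the ring at the saddle point, six atoms in a chair.

Now my questions. How high is this saddle point? Does the number stay put when I change the kind of energy? From which minimum do I count it?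

I settle the convention now. Energies are given in electronic energy at ωB97M-V/def2-TZVP//B3LYP-D3(BJ)/def2-SVP in the gas phase, unless something else is named, and a barrier is counted from the reactant at its lowest located minimum. I begin with the bare electronic energy: the calculation places the saddle point at a 38.8 kcal/mol barrier in electronic energy above the reactant at its lowest located minimum at ωB97M-V/def2-TZVP//B3LYP-D3(BJ)/def2-SVP in the gas phase.

Zero-point energy is my next kind. With it I write down a 37.2 kcal/mol barrier in electronic energy with zero-point energy above the reactant at its lowest located minimum at ωB97M-V/def2-TZVP//B3LYP-D3(BJ)/def2-SVP in the gas phase. Enthalpy is the next stop. There I note a 37.0 kcal/mol barrier in enthalpy above the reactant at its lowest located minimum at ωB97M-V/def2-TZVP//B3LYP-D3(BJ)/def2-SVP in the gas phase. Now free energy, with harmonic modes. I write down a 37.1 kcal/mol barrier in free energy (harmonic, 1 atm) above the reactant at its lowest located minimum at ωB97M-V/def2-TZVP//B3LYP-D3(BJ)/def2-SVP in the gas phase. Stated as a shift, going from electronic energy to free energy (harmonic, 1 atm) at B3LYP-D3(BJ)/def2-SVP in the gas phase lowers the barrier, counted from the reactant at its lowest located minimum, by 1.7 kcal/mol. Treated after Grimme, the free energy gives a 37.3 kcal/mol barrier in free energy (low modes after Grimme, 1 atm) above the reactant at its lowest located minimum at ωB97M-V/def2-TZVP//B3LYP-D3(BJ)/def2-SVP in the gas phase.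

One setting remains. For a dissolved species, the standard state is the fixed concentration to which its free energy is referred. I switch to that reference and keep the harmonic modes, and I get a 37.1 kcal/mol barrier in free energy (harmonic, 1 M) above the reactant at its lowest located minimum at ωB97M-V/def2-TZVP//B3LYP-D3(BJ)/def2-SVP in the gas phase. With low modes after Grimme, the same switch leaves me with a 37.3 kcal/mol barrier in free energy (low modes after Grimme, 1 M) above the reactant at its lowest located minimum at ωB97M-V/def2-TZVP//B3LYP-D3(BJ)/def2-SVP in the gas phase.

Now the zero. Up to here I have counted from the reactant at its lowest located minimum. The minimum at the reactant end of the path is a starting point of its own. From that point I get a 28.2 kcal/mol barrier in electronic energy above the minimum at the reactant end of the path at ωB97M-V/def2-TZVP//B3LYP-D3(BJ)/def2-SVP in the gas phase.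

Where does the step lead? The step shows a reaction energy in electronic energy between the minima at the two ends of the path at B3LYP-D3(BJ)/def2-SVP in the gas phase that comes to -28.1 kcal/mol. The step has a reaction energy in electronic energy between the minima at the two ends of the path at ωB97M-V/def2-TZVP//B3LYP-D3(BJ)/def2-SVP in the gas phase that comes to -26.9 kcal/mol.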